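Two bonds have to be made in `CCC[C:6]#[N+:3][S-:5].COC[CH:7]=[CH2:1]>>CCC[C:6]1=[N:3][S:5][C@H:7](COC)[CH2:1]1`: C6-C1 and S5-C7. The drawing marks no bond as broken outright. C6-N3 is drawn triple on the left and double on the right, and C1-C7 drops to a single bond. As drawn, from left to right, this step is a 1,3-dipolar cycloaddition of a nitrile sulfide to an alkene. In the left-hand partner, C6 carries the propyl group and is bound to N3, which bears the formal positive charge. N3 is bound in turn to the terminal S5, which bears the formal negative charge. In the alkene, C7 carries the methoxymethyl group and C1 is the methylene end. C6 therefore meets the methylene end, and S5 meets the substituted carbon. The product contains a five-membered ring with sulfur and nitrogen side by side, and its drawing shows no formal charges.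

How high is the saddle point that leads from the two molecules to this ring? How much does that number move from one kind of energy to the next? And how far below the separated molecules does the ring lie?

The level is ωB97M-V/def2-TZVP//B3LYP-D3(BJ)/def2-SVP in the gas phase and the energies are given in electronic energy, unless something else is named; a barrier is counted from the separated molecules. The calculation arrives at a barrier in electronic energy above the separated molecules at ωB97M-V/def2-TZVP//B3LYP-D3(BJ)/def2-SVP in the gas phase that comes to 9.1 kcal/mol. With zero-point energy included, the saddle point stands at a barrier in electronic energy with zero-point energy above the separated molecules at ωB97M-V/def2-TZVP//B3LYP-D3(BJ)/def2-SVP in the gas phase that comes to 10.2 kcal/mol. Enthalpy is the next kind of energy, and here the step has a barrier in enthalpy above the separated molecules at ωB97M-V/def2-TZVP//B3LYP-D3(BJ)/def2-SVP in the gas phase that comes to 9.7 kcal/mol. In the same comparison, going from electronic energy to enthalpy at B3LYP-D3(BJ)/def2-SVP in the gas phase moves the barrier, counted from the separated molecules, by 0.6 kcal/mol, which counts as about the same.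

The free energy of activation is the free energy of the saddle point minus that of the separated molecules, each taken in a chosen standard state. For this step the calculation yields a barrier in free energy (harmonic, 1 atm) above the separated molecules at ωB97M-V/def2-TZVP//B3LYP-D3(BJ)/def2-SVP in the gas phase that comes to 22.0 kcal/mol. Set against the bare electronic energy, going from electronic energy to free energy (harmonic, 1 atm) at B3LYP-D3(BJ)/def2-SVP in the gas phase raises the barrier, counted from the separated molecules, by 12.9 kcal/mol. Treating the low modes after Grimme yields a barrier in free energy (low modes after Grimme, 1 atm) above the separated molecules at ωB97M-V/def2-TZVP//B3LYP-D3(BJ)/def2-SVP in the gas phase that comes to 23.2 kcal/mol.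

One choice remains, the standard state. With harmonic modes, the saddle point carries a barrier in free energy (harmonic, 1 M) above the separated molecules at ωB97M-V/def2-TZVP//B3LYP-D3(BJ)/def2-SVP in the gas phase that comes to 20.1 kcal/mol. With the low modes after Grimme, it carries a barrier in free energy (low modes after Grimme, 1 M) above the separated molecules at ωB97M-V/def2-TZVP//B3LYP-D3(BJ)/def2-SVP in the gas phase that comes to 21.3 kcal/mol.

What remains is where the ring ends up. The step shows a reaction energy in electronic energy between the minima at the two ends of the path at B3LYP-D3(BJ)/def2-SVP in the gas phase that comes to -36.5 kcal/mol. It also shows a reaction energy in electronic energy between the minima at the two ends of the path at ωB97M-V/def2-TZVP//B3LYP-D3(BJ)/def2-SVP in the gas phase that comes to -44.8 kcal/mol.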